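In `C#C[C@H:3]([CH:9]=[CH2:6])[CH2:2][CH:5]=[CH2:1]` the carbon C3 carries three groups: an ethynyl group, the vinyl group made of C9 and C6, and the methylene C2, which is bonded to the vinyl group made of C5 and C1. The ethynyl group sits on a reacting atom but is itself drawn the same on both sides of `C#C[C@H:3]([CH:9]=[CH2:6])[CH2:2][CH:5]=[CH2:1]>>C#C/[CH:3]=[CH:9]\[CH2:6][CH2:1][CH:5]=[CH2:2]`.

Which bonds must change to reach `C#C/[CH:3]=[CH:9]\[CH2:6][CH2:1][CH:5]=[CH2:2]`? The two terminal methylene carbons join, so C6-C1 forms. The link between the two allyl parts, C3-C2, breaks. C9-C3 rises to a double bond and so does C2-C5. C6-C9 drops to a single bond, and so does C5-C1. In the product the double bond C9-C3 stands next to the ethynyl group.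

What shape do the reacting atoms take on the way? At the saddle point C1, C5, C2, C3, C9 and C6 form a ring of six atoms, and this ring is a boat. The saddle point and the minima on both sides were optimised at B3LYP-D3(BJ)/def2-SVP in the gas phase, and every other level is a single point on those geometries.

How high is the climb, and how does the number move when the level is changed? A convention comes before the answer: energies are given in electronic energy at B3LYP-D3(BJ)/def2-SVP in the gas phase, unless something else is named, and a barrier is counted from the reactant at its lowest located minimum. The calculation gives a barrier of 34.6 kcal/mol in electronic energy above the reactant at its lowest located minimum at B3LYP-D3(BJ)/def2-SVP in the gas phase.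

What do the other levels give for the barrier? Taking them one by one, the calculation gives a barrier of 34.3 kcal/mol in electronic energy above the reactant at its lowest located minimum at B3LYP-D3(BJ)/6-31G(d)//B3LYP-D3(BJ)/def2-SVP in the gas phase. Next comes a barrier of 43.3 kcal/mol in electronic energy above the reactant at its lowest located minimum at ωB97X-D/6-311+G(d,p)//B3LYP-D3(BJ)/def2-SVP in the gas phase. The remaining level gives a barrier of 43.9 kcal/mol in electronic energy above the reactant at its lowest located minimum at ωB97M-V/def2-TZVP//B3LYP-D3(BJ)/def2-SVP in the gas phase.

Where does the product lie against the reactant? At the geometry's own level the calculation gives a -6.5 kcal/mol reaction energy in electronic energy between the separate, relaxed molecules of the two sides at B3LYP-D3(BJ)/def2-SVP in the gas phase. The second level gives a -6.8 kcal/mol reaction energy in electronic energy between the separate, relaxed molecules of the two sides at B3LYP-D3(BJ)/6-31G(d)//B3LYP-D3(BJ)/def2-SVP in the gas phase. Then comes a -5.0 kcal/mol reaction energy in electronic energy between the separate, relaxed molecules of the two sides at ωB97X-D/6-311+G(d,p)//B3LYP-D3(BJ)/def2-SVP in the gas phase, and the calculation closes the row with a -4.1 kcal/mol reaction energy in electronic energy between the separate, relaxed molecules of the two sides at ωB97M-V/def2-TZVP//B3LYP-D3(BJ)/def2-SVP in the gas phase.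

How do the barriers stand against that of the geometry's own level? According to the calculation, going from B3LYP-D3(BJ)/def2-SVP to B3LYP-D3(BJ)/6-31G(d)//B3LYP-D3(BJ)/def2-SVP, in electronic energy in the gas phase, moves the barrier, counted from the reactant at its lowest located minimum, by 0.4 kcal/mol, which counts as about the same. In the same order of levels, going from B3LYP-D3(BJ)/def2-SVP to ωB97X-D/6-311+G(d,p)//B3LYP-D3(BJ)/def2-SVP, in electronic energy in the gas phase, raises the barrier, counted from the reactant at its lowest located minimum, by 8.6 kcal/mol. Finally, going from B3LYP-D3(BJ)/def2-SVP to ωB97M-V/def2-TZVP//B3LYP-D3(BJ)/def2-SVP, in electronic energy in the gas phase, raises the barrier, counted from the reactant at its lowest located minimum, by 9.3 kcal/mol.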